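How high is the barrier of the step `c1ccc(/[N:4]=[CH:2]/[C:9]2=[C:1]([CH3:8])CCC2)cc1>>c1ccc([NH:4]/[CH:2]=[C:9]2/CCC[C:1]2=[CH2:8])cc1`, and what does its transition state look like?

The forecaster thought the methyl group would be the hard part of this step. As drawn, from left to right, this step is a [1,5] sigmatropic shift of hydrogen from a methyl group, cis to the imine carbon and facing the lone pair of nitrogen, to the nitrogen of a 1-azadiene, giving a dienamine.

The drawing gives the starting point. The reactant carries a five-membered carbon ring with one double bond in it. That double bond is C1-C9. C1 bears the methyl carbon C8, and C9 bears the imine carbon C2. C2 is doubly bonded to N4, and N4 bears a phenyl ring. On going to the product, H8-N4 forms and H8-C8 breaks. C8-C1 rises to a double bond, and so does C9-C2. C1-C9 drops to a single bond, and so does C2-N4.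

The forecaster reasoned that the carbon-hydrogen bond on C8 was a strong one. It reasoned that C8 carried no heteroatom and no charge that could help H8 to leave. The forecaster pictured H8 travelling across a cyclic arrangement of C8, C1, C9, C2 and N4. It assumed that this arrangement had to be close to planar for orbital overlap. The forecaster judged that the ring would keep C8 and C2 cis on the double bond, so the arrangement should be within easy reach. It expected the same ring to leave the transition state somewhat rigid. The phenyl ring should make N4 a modestly better acceptor of hydrogen through delocalization in the product. The forecaster thought the move of the double bond out of the ring to a less substituted exocyclic methylene would cost some stability. It expected a mildly uphill step. The forecaster concluded that the barrier would be governed by the strong bond that had to break.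

For the transition state, the forecaster expected H8 to stand roughly midway between C8 and N4. It reasoned that nitrogen would bind hydrogen slightly more tightly than carbon, so H8-N4 should come out a little shorter than H8-C8. The mild uphill character should push the structure only a little toward the product. The forecaster concluded that the transition state would be central.

Turning to the calculation, the setting, unless another is named: free energy (harmonic, 1 M), ωB97M-V/def2-TZVP//B3LYP-D3(BJ)/def2-SVP, the gas phase, with a barrier measured from the minimum at the reactant end of the path. Does anything stand between the two structures on the way? The path runs in one stage. The next question is how high the saddle point stands. On the geometries optimised at B3LYP-D3(BJ)/def2-SVP, the saddle point's and those of the minima on both sides, the barrier in free energy (harmonic, 1 M) above the minimum at the reactant end of the path in the gas phase comes to 25.3 kcal/mol at B3LYP-D3(BJ)/def2-SVP, 28.2 kcal/mol at M06-2X/6-311+G(d,p), 24.7 kcal/mol at PBE0-D3(BJ)/def2-TZVP, 28.5 kcal/mol at ωB97X-D/def2-TZVP and 29.1 kcal/mol at ωB97M-V/def2-TZVP. The blind forecast of 36.0 kcal/mol for the barrier in free energy (harmonic, 1 M) above the minimum at the reactant end of the path at ωB97M-V/def2-TZVP//B3LYP-D3(BJ)/def2-SVP in the gas phase proved 6.9 kcal/mol too high. The step as a whole comes with a 5.6 kcal/mol reaction energy at ωB97M-V/def2-TZVP//B3LYP-D3(BJ)/def2-SVP in the gas phase, in free energy (harmonic, 1 M), between the minima at the two ends of the path.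

The geometry comes next, beginning with the bond to the methyl carbon. Here the path opens with an H8-C8 distance of 1.10 Å at the reactant end of the path. Next stands an H8-C8 distance of 1.41 Å at the transition state. The forecast of 1.42 Å for H8-C8 proved 0.01 Å too long, which counts as a hit. For the bond to nitrogen, the optimised saddle point has an H8-N4 distance of 1.33 Å. The forecast of 1.35 Å for H8-N4 proved 0.02 Å too long, which counts as a hit. The finished bond comes to an H8-N4 distance of 1.01 Å at the product end of the path.

How far have the bonds changed, and where does the charge sit? The bond orders are of Wiberg's kind, in the IAO basis and the charges are IAO charges, at B3LYP-D3(BJ)/def2-SVP. The migrating atom appears as H8 with a charge of 0.16 e at the reactant end of the path, then as H8 with a charge of 0.21 e at the transition state. The carbon it leaves appears as C8 with a charge of -0.40 e at the reactant end of the path, then as C8 with a charge of -0.46 e at the transition state. The nitrogen it reaches appears as N4 with a charge of -0.27 e at the reactant end of the path, then as N4 with a charge of -0.24 e at the transition state.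

The two bonds to hydrogen come out with a bond order of 0.44 for H8-N4 and a bond order of 0.44 for H8-C8. Along the carbon chain, the computed structure has a bond order of 1.33 for C8-C1 and a bond order of 1.35 for C9-C2. The two bonds that lose double-bond character stand at a bond order of 1.40 for C1-C9 and a bond order of 1.47 for C2-N4.

The last question is the look of the transition state. H8-N4 has covered 49% of the way to its product bond order, and H8-C8 has covered 53% of the way to its product bond order. On average the two forming and breaking bonds stand at 51% of their change in bond order. The saddle point also has a synchronicity of 0.96 at the transition state. The blind forecast that the transition state would be central holds: the saddle point is central.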